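`N[C:1](C(O)C[CH3:3])=[O:7]`

Four atoms make up the ring in which the bonds change at the saddle point: C1, O7, H3 and C3. C1 is the carbonyl carbon of the amide group in `N[C:1](C(O)C[CH3:3])=[O:7]`, O7 is its oxygen, and C3 is the methyl carbon at the other end of the chain, which carries H3.

What has to happen along that ring? Reading reactant against product in `N[C:1](C(O)C[CH3:3])=[O:7]>>N[C:1]1([OH:7])C(O)C[CH2:3]1`, C3-H3 breaks, O7-H3 forms, and C3-C1 forms. C1-O7 drops to a single bond. The hydrogen passes from the carbon to the oxygen, and the carbon that gave it up becomes attached to the former carbonyl carbon.

What does the product look like? In `N[C:1]1([OH:7])[CH2:3]CC1O` the chain is closed into a carbocycle of four carbons. C1 now bears the amino group and a hydroxyl group built from O7 and the former H3, and its neighbour in the carbocycle keeps the hydroxyl group it had all along.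

Where do the geometries come from? The saddle point and the minima on either side of it were optimised at B3LYP-D3(BJ)/def2-SVP, in the gas phase. Every other level named below is a single point on those structures.

How is the height of the step counted? Throughout this text, barriers are counted from the minimum at the reactant end of the path; unless something else is named they are given in electronic energy, in the gas phase, at B3LYP-D3(BJ)/def2-SVP.

How high is the barrier at the geometry's own level? For the passage through the ring, the calculation finds a barrier of 85.2 kcal/mol in electronic energy above the minimum at the reactant end of the path at B3LYP-D3(BJ)/def2-SVP in the gas phase.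

What does the same step cost when the dispersion term is left out? The answer is a barrier of 86.0 kcal/mol in electronic energy above the minimum at the reactant end of the path at B3LYP/def2-SVP//B3LYP-D3(BJ)/def2-SVP in the gas phase.

And at the two levels with the other basis set? One of them yields a barrier of 86.4 kcal/mol in electronic energy above the minimum at the reactant end of the path at M06-2X/def2-TZVP//B3LYP-D3(BJ)/def2-SVP in the gas phase. The other one returns a barrier of 84.8 kcal/mol in electronic energy above the minimum at the reactant end of the path at ωB97M-V/def2-TZVP//B3LYP-D3(BJ)/def2-SVP in the gas phase.

Where does the product end of the path lie? At the geometry's own level the closure has a reaction energy of 37.4 kcal/mol in electronic energy between the minima at the two ends of the path at B3LYP-D3(BJ)/def2-SVP in the gas phase. With the dispersion term left out it has a reaction energy of 38.0 kcal/mol in electronic energy between the minima at the two ends of the path at B3LYP/def2-SVP//B3LYP-D3(BJ)/def2-SVP in the gas phase. The two remaining levels give a reaction energy of 31.9 kcal/mol in electronic energy between the minima at the two ends of the path at M06-2X/def2-TZVP//B3LYP-D3(BJ)/def2-SVP in the gas phase and a reaction energy of 31.8 kcal/mol in electronic energy between the minima at the two ends of the path at ωB97M-V/def2-TZVP//B3LYP-D3(BJ)/def2-SVP in the gas phase.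

How far does each barrier stand from that of the geometry's own level? As for dispersion, at B3LYP-D3(BJ)/def2-SVP, in electronic energy, the D3(BJ) dispersion term moves the barrier, counted from the minimum at the reactant end of the path, by 0.8 kcal/mol, which counts as about the same. Next, going from B3LYP-D3(BJ)/def2-SVP to M06-2X/def2-TZVP//B3LYP-D3(BJ)/def2-SVP, in electronic energy in the gas phase, raises the barrier, counted from the minimum at the reactant end of the path, by 1.2 kcal/mol. Finally, going from B3LYP-D3(BJ)/def2-SVP to ωB97M-V/def2-TZVP//B3LYP-D3(BJ)/def2-SVP, in electronic energy in the gas phase, moves the barrier, counted from the minimum at the reactant end of the path, by 0.4 kcal/mol, which counts as about the same.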